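`CC(=O)/[CH:8]=[N+:1](/C)[O-:3].C1CC1[C:5]#[CH:9]>>CC(=O)[C@@H:8]1[N:1](C)[O:3][C:5](C2CC2)=[CH:9]1`

`CC(=O)/[CH:8]=[N+:1](/C)[O-:3].CCO[C:5]#[CH:9]>>CCO[C:5]1=[CH:9][C@H:8](C(C)=O)[N:1](C)[O:3]1`

The two reactions drawn here belong to one class: read from left to right, each is a 1,3-dipolar cycloaddition of a nitrone to an alkyne.

The single change between the two structures sits on the alkyne: C5 carries a cyclopropyl group in the cyclopropyl member and an ethoxy group, attached through its oxygen, in the ethoxy member. This group stands directly on an atom that gains a bond. Each alkyne is terminal, with C9 bearing a hydrogen and joined to C5 by a triple bond. The nitrone is the same molecule in both members: C8 bears a hydrogen and an acetyl group and is double-bonded to N1, N1 carries a methyl group and a formal positive charge, and O3, singly bonded to N1, carries a formal negative charge. In both reactions two bonds form, C8-C9 and O3-C5, and none breaks as drawn. C8-N1 drops to a single bond, and C9-C5 drops to a double bond. Each product is a neutral five-membered ring of N1, O3, C5, C9 and C8. Its ring double bond lies between C5 and C9, the varied group stays on C5 next to O3, and the acetyl group stays on C8, now a stereocentre beside N1.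

Gaps of 1.0 kcal/mol or less are left uncalled; both media use one set of geometries, optimised in the gas phase; the two barriers have the same kind of zero: the separated molecules; the numbers compared are electronic energies at B3LYP-D3(BJ)/def2-SVP. For the cyclopropyl member the barrier in the gas phase is 8.3 kcal/mol, for the ethoxy member it is 5.7 kcal/mol: the two lie 2.6 kcal/mol apart, and the ethoxy member has the lower barrier. The barriers in a conductor-like polarizable continuum model of toluene are 10.5 kcal/mol for the cyclopropyl member and 8.2 kcal/mol for the ethoxy member; the gap is 2.3 kcal/mol, and the lower barrier is the ethoxy member's. The cyclopropyl member's barrier moves by +2.2 kcal/mol from the gas phase to the conductor-like model of toluene, the ethoxy member's by +2.5 kcal/mol: the gap (the ethoxy member's barrier less the cyclopropyl member's) goes from -2.6 kcal/mol to -2.3 kcal/mol and so moves by 0.3 kcal/mol. With 438 pairs of 420 reactions of this class counted, the same change of medium moves a barrier by 2.2 kcal/mol in the median and a pair's gap by 0.2 kcal/mol, sizes without sign; eight of ten gaps move by 0.5 kcal/mol or less; taken over the 285 pairs whose gap is called in the gas phase: the same order in the conductor-like model of toluene in 262, the other order in none, too close to call in 23; this pair is one of those counted. With a further pair of the class in view, carry the gap over from the gas phase to the conductor-like model of toluene unchanged and allow 0.5 kcal/mol, which covers eight cases of ten; against a gap's 0.2 kcal/mol, a barrier's own median move is 2.2 kcal/mol: twice as much or more; the 0.5 kcal/mol comes from the spread of the gaps' moves and says nothing of the error of the continuum model. This pair's gap moves by 0.3 kcal/mol, within the allowance of 0.5 kcal/mol; the pair's order holds: the ethoxy member has the lower barrier in the gas phase and in the conductor-like model of toluene.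

How often such an estimate holds was counted on some computed cases of the class; for further cases it may hold less often.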